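The case begins with one fluorine and one carbonyl. In the diene `F/[CH:9]=[CH:8]/[CH:4]=[CH2:6]`, the fluorine sits on the terminal carbon C9, and the other terminus, C6, is a bare methylene end. The ketone `C=CC(=O)[CH:3]=[CH2:1]` carries two vinyl groups on its carbonyl. One of them reacts through C1-C3, where C3 is bonded to the carbonyl carbon and C1 is the methylene end, and the second vinyl group stands unchanged in every product.

Two bonds form on every path, and the fork lies in which terminus meets which carbon. On the meta paths C6-C3 and C9-C1 form, whereas on the ortho paths C6-C1 and C9-C3 form. In all four, C4-C8 rises to a double bond, while C6-C4, C8-C9 and C1-C3 each drops to a single bond. Each regiochemistry comes in an exo and an endo form, and in every transition state the carbonyl group is s-cis to the reacting C1-C3 double bond, with the reacting atoms in a ring of six. The exo meta path leads to `C=CC(=O)[C@@H]1CC=C[C@@H](F)C1`, the endo ortho path to `C=CC(=O)[C@@H]1CCC=C[C@@H]1F`, the exo ortho path to `C=CC(=O)[C@H]1CCC=C[C@@H]1F` and the endo meta path to `C=CC(=O)[C@@H]1CC=C[C@H](F)C1`.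

The forecaster reasoned that the polarization of the two partners should decide the regiochemistry. It reasoned that the carbonyl would make C1 the more electron-poor terminus, with the larger coefficient. The forecaster argued that lone-pair donation from fluorine would raise the coefficient at C6 above that at C9. The forecaster judged that the best matched pairing would be C6 with C1 and C9 with C3, and that the two ortho paths would sit below the two meta paths. Within each regiochemistry, an endo arrangement should gain a stabilizing contact between the carbonyl and the diene that an exo arrangement would lack. The forecaster judged that the small fluorine would leave that endo advantage in place on the ortho paths. The forecaster expected that endo ortho would have the lowest barrier, then exo ortho, then endo meta, with exo meta the highest.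

Unless something else is named, an energy here is an electronic energy at ωB97M-V/def2-TZVP on geometries from B3LYP-D3(BJ)/def2-SVP in the gas phase, and a barrier is counted from the separated molecules. The blind forecast that the barriers would rise in the order the endo ortho path, the exo ortho path, the endo meta path and the exo meta path stays open: the calculation does not settle it: in rising order of the barrier in electronic energy above the separated molecules at ωB97M-V/def2-TZVP//B3LYP-D3(BJ)/def2-SVP in the gas phase: the endo ortho path, 14.3 kcal/mol, and the exo ortho path, 14.7 kcal/mol, and the endo meta path, 15.0 kcal/mol, and the exo meta path, 15.3 kcal/mol, about the same.

Consider the two ortho paths. The barrier in electronic energy above the separated molecules at ωB97M-V/def2-TZVP//B3LYP-D3(BJ)/def2-SVP in the gas phase of the exo ortho path and that of the endo ortho path lie 0.4 kcal/mol apart, which counts as about the same, and the endo ortho path and the exo ortho path lie too close to name a winner. Turning to the endo meta path, the barrier in electronic energy above the separated molecules at ωB97M-V/def2-TZVP//B3LYP-D3(BJ)/def2-SVP in the gas phase of the endo meta path and that of the endo ortho path lie 0.7 kcal/mol apart, which counts as about the same. For the exo meta path, the barrier in electronic energy above the separated molecules at ωB97M-V/def2-TZVP//B3LYP-D3(BJ)/def2-SVP in the gas phase of the exo meta path lies 1.1 kcal/mol above that of the endo ortho path. The four barriers span a range of 1.1 kcal/mol between the lowest and the highest value of the barrier in electronic energy above the separated molecules at ωB97M-V/def2-TZVP//B3LYP-D3(BJ)/def2-SVP in the gas phase in the series.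

What distinguishes the transition states themselves? Here the charges are IAO charges and the bond orders are of Wiberg's kind, in the IAO basis, at B3LYP-D3(BJ)/def2-SVP. In the calculation, the transition state is early in all four paths.

Take the exo meta path: C6-C3 has covered 25% of the way to its product bond order at the transition state of the exo meta path, and C9-C1 has covered 43% of the way to its product bond order. Put as a comparison of its two bonds, at the transition state of the exo meta path, C6-C3 is less advanced than C9-C1. The endo ortho path forms the other pair: C6-C1 has covered 46% of the way to its product bond order at the transition state of the endo ortho path, and C9-C3 has covered 20% of the way to its product bond order. For this pair, at the transition state of the endo ortho path, C9-C3 is less advanced than C6-C1. The exo ortho path forms the same pair: C6-C1 has covered 45% of the way to its product bond order at the transition state of the exo ortho path, and C9-C3 has covered 21% of the way to its product bond order. Its transition state has this relation between the two bonds: at the transition state of the exo ortho path, C9-C3 is less advanced than C6-C1. The endo meta path returns to the meta pair: C6-C3 has covered 25% of the way to its product bond order at the transition state of the endo meta path, and C9-C1 has covered 43% of the way to its product bond order. Of these two bonds, C9-C1 is further along than C6-C3 at the transition state of the endo meta path.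

C9, the carbon bearing fluorine, shows a charge of 0.19 e on C9 at the transition state of the exo meta path and a charge of 0.17 e on C9 at the transition state of the endo ortho path. On the remaining two paths it shows a charge of 0.18 e on C9 at the transition state of the exo ortho path and a charge of 0.18 e on C9 at the transition state of the endo meta path.

Beyond the transition states lie the four products. In rising order of the reaction energy in electronic energy between the separate, relaxed molecules of the two sides at ωB97M-V/def2-TZVP//B3LYP-D3(BJ)/def2-SVP in the gas phase: the exo meta path, -49.3 kcal/mol; the exo ortho path, -47.9 kcal/mol, and the endo meta path, -47.7 kcal/mol, about the same; the endo ortho path, -46.3 kcal/mol.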